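`COC(=O)[N-:6]/[N+:1](C)=[N:7]/C.CC(=O)O[CH:9]=[CH2:4]>>COC(=O)[N:6]1[N:1](C)[N:7](C)[C@@H:9](OC(C)=O)[CH2:4]1`

`C/[N:7]=[N+:1](\C)[N-:6]C(=O)C(F)(F)F.CC(=O)O[CH:9]=[CH2:4]>>CC(=O)O[C@H:9]1[N:7](C)[N:1](C)[N:6](C(=O)C(F)(F)F)[CH2:4]1`

One class holds both reactions shown: taken from left to right as drawn, either one is a 1,3-dipolar cycloaddition of an azimine to an alkene.

In both reactions the left-hand side holds the same alkene, in which C9 carries an acetoxy group and is doubly bonded to the methylene carbon C4. Facing it in both stands a chain of three nitrogens: N7 carries a methyl group and is doubly bonded to N1, which carries a methyl group and a formal positive charge and is singly bonded to N6, the atom with the formal negative charge. The right-hand side of each reaction is one molecule without formal charges, built on a five-membered ring of N6, N1, N7, C9 and C4. Two new bonds stand there that the left-hand side does not have: N7-C9 and N6-C4. N7-N1 drops to a single bond, and C9-C4 drops to a single bond, so both drawn double bonds are gone. The one group that is changed sits on N6: a methoxycarbonyl group in the methoxycarbonyl member, a trifluoroacetyl group in the trifluoroacetyl member. On the left-hand side it stands on the negatively charged end of the chain, and on the right-hand side on the ring nitrogen N6, now bonded to C4 as well. In each member the carbonyl carbon of the group is the atom bonded to N6; the methoxy oxygen in the one and the trifluoromethyl carbon in the other stand on that carbonyl carbon.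

Two reaction energies within 1.0 kcal/mol of each other are too close to call; otherwise the more negative one is named as the lower; structures are not part of the comparison: reactants and products are those of B3LYP-D3(BJ)/def2-SVP, and so are the harmonic frequencies; a reaction energy is, for both members, the difference between the separate, relaxed molecules of the two sides, left-hand side subtracted from right-hand side; neither the level nor the medium changes: each number is a reaction energy at B3LYP-D3(BJ)/def2-SVP in the gas phase; the conditions behind a free energy are an ideal gas at 1 atm for each molecule, and 298.15 K; where two molecules become one, the free motion of two is traded for vibration in one, and the entropy so lost puts the reaction energy in free energy above the electronic one.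

The methoxycarbonyl member's reaction energy in electronic energy amounts to -46.9 kcal/mol, the trifluoroacetyl member's to -48.1 kcal/mol; the trifluoroacetyl member's reaction energy is the lower of the two, by 1.2 kcal/mol.

In free energy, -28.2 kcal/mol is computed as the reaction energy of the methoxycarbonyl member, -29.1 kcal/mol as that of the trifluoroacetyl member; with a difference of 0.9 kcal/mol no lower member is named.

Subtracting the methoxycarbonyl member's reaction energy from the trifluoroacetyl member's gives the energy of a formal exchange: the trifluoroacetyl member's reaction forwards, the methoxycarbonyl member's backwards.

As the kind of energy changes, the methoxycarbonyl member's reaction energy shifts by +18.7 kcal/mol, the trifluoroacetyl member's by +19.0 kcal/mol; with its sign, the difference is -1.2 kcal/mol before and -0.9 kcal/mol after the change, 0.3 kcal/mol apart.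

From 214 reactions of this class 289 pairs were formed and counted: by size, reaction energies shift by 19.2 kcal/mol in the median and differences change by 0.6 kcal/mol; eight in ten differences change by no more than 1.0 kcal/mol; a lower member is named in electronic energy in 224 pairs; in free energy that member stays lower in 208, gives way in none, and the call is too close in 16; that count includes this pair.

In the case of one more pair from this class, carry the difference in electronic energy over unchanged; eight times out of ten the difference in free energy lies within 1.0 kcal/mol of that; in 208 of the 224 ranked pairs the lower member stays the same; one reaction energy alone shifts by 19.2 kcal/mol in the median, at least double the 0.6 kcal/mol of a difference; whether the harmonic treatment is right in itself, these counts do not say.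

The rule, applied to this pair, misses by 0.3 kcal/mol, within the 1.0 kcal/mol allowed; the trifluoroacetyl member lies lower in electronic energy, while in free energy no lower member can be named.

How often such an estimate holds was counted on some computed cases of the class; for further cases it may hold less often.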